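Student: When somebody quotes "the barrier" for this cycloaddition, which number do they mean?

Tutor: Start with the structures as drawn. The ring partner is `COC(=O)[C:1]1=[CH:9][CH:3]=[CH:2]C1`, a five-membered ring with two double bonds; C1 carries the methyl ester group, and C2 is the other end of the diene unit. The second partner is `C=C[CH:8]=[O:5]`, where C8 bears a vinyl group and is doubly bonded to O5. In the product `C=C[C@@H:8]1[C@:1]2(C(=O)OC)C[C@@H:2]([CH:3]=[CH:9]2)[O:5]1` C1-C8 forms and C2-O5 forms. C1-C9 drops to a single bond, C3-C2 drops to a single bond, C9-C3 rises to a double bond, and C8-O5 drops to a single bond. The reacting atoms form a ring of six atoms at the transition state, which is exo and has the ester carbonyl group s-cis to the reacting C1-C9 double bond.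

Before any number, here is what somebody with only these drawings thought. The forecaster reasoned that a carbonyl group should be a reluctant two-atom partner, since its pi bond was thought to be strong. It reasoned that the ester group on the diene would help the approach, but that the new quaternary carbon would cost energy. For the reaction energy, the forecaster argued that trading two pi bonds for two sigma bonds should pay. It thought that the payoff would be reduced by the conjugation that ester and aldehyde give up and by the bicyclic frame.

Now the convention: what follows is electronic energy at ωB97M-V/def2-TZVP on geometries from B3LYP-D3(BJ)/def2-SVP in the gas phase wherever nothing else is named, with each barrier counted from the separated molecules. For this saddle point the calculation finds a 21.8 kcal/mol barrier in electronic energy above the separated molecules at ωB97M-V/def2-TZVP//B3LYP-D3(BJ)/def2-SVP in the gas phase. On the height of the climb, the blind forecast of 24.0 kcal/mol for the barrier in electronic energy above the separated molecules at ωB97M-V/def2-TZVP//B3LYP-D3(BJ)/def2-SVP in the gas phase came out 2.2 kcal/mol too high. Across the whole step there is a reaction energy of -6.0 kcal/mol in electronic energy between the separate, relaxed molecules of the two sides at ωB97M-V/def2-TZVP//B3LYP-D3(BJ)/def2-SVP in the gas phase. The blind forecast of -10.0 kcal/mol for the reaction energy in electronic energy between the separate, relaxed molecules of the two sides at ωB97M-V/def2-TZVP//B3LYP-D3(BJ)/def2-SVP in the gas phase came out 4.0 kcal/mol too low.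

Your question begins with the starting point of the count. The two partners can settle into a complex, and from that zero the same saddle point shows a 27.4 kcal/mol barrier in electronic energy above the complex of the two partners at ωB97M-V/def2-TZVP//B3LYP-D3(BJ)/def2-SVP in the gas phase. At the level of the geometries themselves, counted from the complex of the two partners the barrier in electronic energy at B3LYP-D3(BJ)/def2-SVP in the gas phase is 8.0 kcal/mol higher than counted from the separated molecules. The depth of the complex is no sharp number here: in a double-zeta basis close partners borrow each other's basis functions, and that lowers both the complex and the transition state by a few kcal/mol against the separated molecules.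

The other thing that can be varied is the level of theory, on unchanged geometries. Side by side, keeping the structures of the saddle point and of the minima on both sides as B3LYP-D3(BJ)/def2-SVP gave them, the barrier in electronic energy above the separated molecules in the gas phase is 18.1 kcal/mol at B3LYP-D3(BJ)/def2-SVP, 27.1 kcal/mol at B3LYP/6-31G(d), 22.7 kcal/mol at B3LYP-D3(BJ)/def2-TZVP, 18.0 kcal/mol at M06-2X/6-31G(d) and 21.8 kcal/mol at ωB97M-V/def2-TZVP. Each can be set against the geometry's own level. To begin, going from B3LYP-D3(BJ)/def2-SVP to B3LYP/6-31G(d)//B3LYP-D3(BJ)/def2-SVP, in electronic energy in the gas phase, raises the barrier, counted from the separated molecules, by 9.0 kcal/mol. With the other basis, going from B3LYP-D3(BJ)/def2-SVP to B3LYP-D3(BJ)/def2-TZVP//B3LYP-D3(BJ)/def2-SVP, in electronic energy in the gas phase, raises the barrier, counted from the separated molecules, by 4.6 kcal/mol. Finally, going from B3LYP-D3(BJ)/def2-SVP to M06-2X/6-31G(d)//B3LYP-D3(BJ)/def2-SVP, in electronic energy in the gas phase, moves the barrier, counted from the separated molecules, by 0.2 kcal/mol, which counts as about the same.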